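The question is how far along its path from the open azide to the fused ring system the saddle point of this step lies, and where that places the step among others of its class.

As drawn, `Fc1cc(F)cc(-c2cn[c:4]([N:3]=[N+:1]=[N-:2])[n:7]c2)c1>>Fc1cc(F)cc(-c2cn[c:4]3[n:3][n:1][n:2][n:7]3c2)c1`, the carbon C4 carries the azide chain through N3 and stands between two ring nitrogens, N7 on one side and an unlabelled nitrogen on the other. The ring that holds C4 and N7 is a pyrimidine, with six ring atoms, two of them nitrogen and four of them carbon. Across that ring from C4 stands the carbon that bears the aryl group, a phenyl ring with two fluorine atoms, each meta to the bond that joins the two rings. The two remaining pyrimidine carbons each bear a hydrogen. N7 carries no substituent in the reactant: it is bonded to C4 and to one ring carbon. Along the azide chain, N3 is bonded to C4 and to N1, N1 is the central nitrogen with a formal positive charge, and N2 is the terminal nitrogen with a formal negative charge.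

As drawn, from left to right, this step is an azide-tetrazole ring closure.

The two structures have the same atoms, so nothing enters or leaves, and they differ by one new bond. The terminal nitrogen N2 bonds to the ring nitrogen N7: N7-N2 forms. That bond closes a five-membered ring of C4, N3, N1, N2 and N7, fused to the pyrimidine through the bond that C4 and N7 share. N3 stays on C4, and N1 stays between N3 and N2. C4-N3 gains double-bond character. N1-N2 remains a link between the same two atoms, now inside the new ring. The drawn product carries no formal charges on N1 and N2. The aryl group and its bond to the pyrimidine stand unchanged on both sides of the reaction. The bond to watch along the path is N7-N2, the one bond that forms.

How far a bond has come means the share that it has made of its change in Wiberg bond order between the path's two ends; energies are electronic, at B3LYP-D3(BJ)/def2-SVP, in the gas phase, counted from the minimum at the reactant end of the path. The step has a barrier of 25.1 kcal/mol and a reaction energy of +6.9 kcal/mol. At the saddle point N7-N2 measures 1.93 Å (bond order 0.48). There the forming bond has come 39% of its way; in its class, 382 steps computed alike, the median is 36% and eight of ten lie between 23% and 39%: this step lies at the upper edge of that span, within a point of its end. These steps split at their median reaction energy, +0.9 kcal/mol: the half with the lower reaction energies has its saddle points at a median of 25%, the other half at 38%: in this class the bonds have come less far at the saddle points of the steps with the lower reaction energies; this step is of the half with the higher reaction energies. From class to class: of the 87 classes computed alike, the third whose median reaction energies are the most downhill (-107.9 kcal/mol to -31.5 kcal/mol) has its classes' saddle points at a median of 27%, the middle third 39%, the third at the uphill end (-9.5 kcal/mol to +39.7 kcal/mol) 51%; this step's class, at +0.9 kcal/mol, is of the last third; for related steps textbooks know this direction, the more downhill the earlier the saddle point, as the Hammond postulate. Within 13 points of the median of this step's class: there lie eight of ten or more of its steps, and so much a next step of the class has to allow for; less far the lower that next step's reaction energy. At the more reliable ωB97M-V/def2-TZVP the median reaction energy for this step's class would be about -5 kcal/mol in place of +0.9 kcal/mol, so over half of the steps counted for it are downhill, not uphill.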